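The bonds to be made and broken stand in the one step `C[C:1](C)([C:7](O)=[O:3])[CH2:6]N>>C[C:1]1(C)[O:3][C:7]1(O)[CH2:6]N`: C6-C7 forms, C1-O3 forms, C1-C6 breaks and C7-O3 drops to a single bond. This step is classed by the bonds that change in it: a carbon-carbon bond forms, a carbon-oxygen bond forms, a carbon-carbon bond breaks and a carbon-oxygen double bond becomes a single bond; the other members are steps that start from one molecule, taken from two public data sets and computed anew, that share this pattern. In the steps of one class the same bonds change and the same ones share an atom; the members have at most 10 non-hydrogen atoms. The reactant is an open-chain amino acid, neutral as drawn. Its central carbon C1 is quaternary: it carries two methyl groups, the carboxyl carbon C7 and the methylene carbon C6. C6 bears a primary amino group and two hydrogens, and C7 bears a hydroxyl group and the carbonyl oxygen O3. The migrating unit is the aminomethyl group, which passes from C1 onto the neighbouring carboxyl carbon C7. O3 takes the place that C6 held on C1. The product is an epoxide, a new three-membered ring of C1, C7 and O3. On that ring C1 now bears the two methyl groups and C7 bears the hydroxyl group and the aminomethyl group, with no carbonyl group left in the molecule. Barriers from the minimum at the reactant end of the path, in electronic energy, in the gas phase, on geometries optimised at B3LYP-D3(BJ)/def2-SVP. The barrier of this step: 82.0 kcal/mol at B3LYP/def2-SVP; 82.5 kcal/mol at B3LYP-D3(BJ)/def2-SVP; the move, +0.5 kcal/mol. That move has a median of -0.1 kcal/mol in its class (119 steps computed alike) and runs from -1.0 kcal/mol to +0.4 kcal/mol in eight of ten: this step lies over the upper end of that span. A small median move, -0.1 kcal/mol: the allowance is what to mind; take the barrier at B3LYP/def2-SVP of a next step computed alike and add the median of its class; the barrier at B3LYP-D3(BJ)/def2-SVP should lie within 0.9 kcal/mol of that: it held in eight of ten or more of these steps. If nothing is added, this step's barrier at B3LYP/def2-SVP is 0.5 kcal/mol off the one at B3LYP-D3(BJ)/def2-SVP; with the median added the sum reads 81.9 kcal/mol and misses by 0.6 kcal/mol: within the allowance; for this one step adding the median widens the miss; the allowance is the greater distance from the median to an end of the span, so a step past the end nearer the median may still lie within it. This step is itself among the 119 steps counted.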